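Look at the drawing first: `C[C:4]1=[CH:7][CH:9]=[CH:1]C1.CCC[CH:6]=[O:2]>>CCC[C@H:6]1[C@H:1]2C[C@:4](C)([CH:7]=[CH:9]2)[O:2]1`. What sits on the reacting atoms? The ring diene `C[C:4]1=[CH:7][CH:9]=[CH:1]C1` carries a methyl group on its end carbon C4, and its other end, C1, bears a hydrogen. The aldehyde `CCC[CH:6]=[O:2]` has a propyl group on its carbonyl carbon C6, and you see that O2 carries no group at all. Two bonds form, C1-C6 and C4-O2. In the same step C6-O2 drops to a single bond. C7-C4 drops to a single bond, C1-C9 drops to a single bond, and C9-C7 rises to a double bond.

Now swap the propyl group for a difluoromethyl group, and the aldehyde becomes `[O:2]=[CH:6]C(F)F`. Where does the change sit? On C6 itself, an atom that gains a bond. The diene stays untouched.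

What would you expect from the structures alone? The forecaster reasoned that the outcome should depend on how electrophilic C6 is and how low the empty orbital of the carbonyl lies. It reasoned that the two fluorines would pull electron density out of the carbonyl. It thought that a propyl group would push density mildly toward the carbonyl. The forecaster expected the difluoromethyl member to have the lower barrier, and it guessed a figure for the gap.

The setting, unless another is named: electronic energy, ωB97M-V/def2-TZVP//B3LYP-D3(BJ)/def2-SVP, the gas phase, with a barrier measured from the separated molecules. Each member's transition state is the exo one; the endo paths are not compared here. The blind forecast that the difluoromethyl member would have the lower barrier holds: the barrier in electronic energy above the separated molecules at ωB97M-V/def2-TZVP//B3LYP-D3(BJ)/def2-SVP in the gas phase for the propyl member, 19.4 kcal/mol, is higher than that for the difluoromethyl member, 11.3 kcal/mol. On the size of the gap, the blind forecast of 4.0 kcal/mol for the gap by which the difluoromethyl member would lie below the other, both barriers taken in electronic energy above the separated molecules at ωB97M-V/def2-TZVP//B3LYP-D3(BJ)/def2-SVP in the gas phase, came out 4.1 kcal/mol too small. From one member to the other, the barrier in electronic energy above the separated molecules at ωB97M-V/def2-TZVP//B3LYP-D3(BJ)/def2-SVP in the gas phase of the propyl member lies 8.1 kcal/mol above that of the difluoromethyl member.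

Now open the two transition states. Bond orders are Wiberg bond orders in the IAO basis and charges are IAO charges, at B3LYP-D3(BJ)/def2-SVP. Begin at the changed carbon, with C1-C6. The two members are about the same in the C1-C6 distance, the charge on C1, the charge on C4 and the charge on O2, all at the transition state. And the bond to oxygen? C4-O2 at the transition state of the propyl member, 2.13 Å, is shorter than that bond at the transition state of the difluoromethyl member, 2.19 Å. Within each member, at the transition state of the propyl member, C1-C6 is further along than C4-O2, and at the transition state of the difluoromethyl member, C4-O2 is less advanced than C1-C6. What charge does the carbon carrying the change hold? The charge on C6 at the transition state of the propyl member, 0.16 e, is more positive than that at the transition state of the difluoromethyl member, 0.13 e. Where on the path do the saddle points stand? The transition state is central in both members.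

Where does the step end? You arrive at `CCC[C@@H]1O[C@@]2(C)C=C[C@@H]1C2` and `C[C@]12C=C[C@H](C1)[C@H](C(F)F)O2`, and the reaction energy in electronic energy between the separate, relaxed molecules of the two sides at ωB97M-V/def2-TZVP//B3LYP-D3(BJ)/def2-SVP in the gas phase for the propyl member, -13.0 kcal/mol, is higher than that for the difluoromethyl member, -20.8 kcal/mol. To close, take the two barriers again: the barrier in electronic energy above the separated molecules at B3LYP-D3(BJ)/def2-SVP in the gas phase for the propyl member, 16.5 kcal/mol, is higher than that for the difluoromethyl member, 7.3 kcal/mol.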